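Which bonds have to be made and broken in `CC(=O)c1ccc([N+:8]([CH-:4][CH:9]=[CH2:1])=[CH2:3])cc1>>CC(=O)c1ccc([N:8]2[CH:4]=[CH:9][CH2:1][CH2:3]2)cc1`?

The step drawn here, read from left to right, is a 1,5-electrocyclisation of a C-vinyl azomethine ylide. C3-C1 is the bond to make, and it is the one new bond on the product side. No bond breaks outright. Two double bonds of the reactant give way instead: N8-C3 drops to a single bond, and C9-C1 drops to a single bond. C4-C9, drawn single on the left, rises to a double bond.

The reactant, `[CH2:1]=[CH:9][CH-:4][N+:8](=[CH2:3])c1ccc(C(C)=O)cc1`, is an open chain of five atoms in the order C3, N8, C4, C9, C1. Its two ends, C3 and C1, are methylene carbons, and these are the atoms that meet in the new bond. It bears two formal charges, a plus on N8 and a minus on C4, and its net charge is zero. C4 and C9 each bear one hydrogen. Beyond the chain, N8 bears a phenyl ring with an acetyl group para to it. The product, `CC(=O)c1ccc([N:8]2[CH:4]=[CH:9][CH2:1][CH2:3]2)cc1`, is a neutral dihydropyrrole: the new bond closes the chain into a five-membered ring with N8 as its one heteroatom, and neither formal charge remains. Of the ring's five atoms, C3 and C1 are the two saturated ones.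

Geometries, harmonic frequencies and energies are all computed at B3LYP-D3(BJ)/def2-SVP in the gas phase; the class is one in which one molecule becomes another; the two reaction energies told here are taken between the reactant and the product, each at its lowest located minimum, as the product side's energy less the reactant side's. For this step the calculation gives a reaction energy of -45.6 kcal/mol in electronic energy and of -43.0 kcal/mol with zero-point energy: its correction is +2.6 kcal/mol. Zero-point energy is what vibrations hold even at absolute zero; no molecule is gained or lost here, so the correction reflects stiffer or softer vibrations, not more or fewer of them. Across all classes, over 14,077 computed steps in which one molecule becomes another (none larger than 26 non-hydrogen atoms), 0.0 kcal/mol is the median correction, and from -0.9 kcal/mol to +1.8 kcal/mol lie four in five; where no class is known, nothing is added to the electronic reaction energy; keep a margin of 1.8 kcal/mol. Among 124 counted steps of this class the median correction is +2.1 kcal/mol; +1.8 kcal/mol to +2.5 kcal/mol holds four in five; this step's own correction lies over that range. With the class known, add 2.1 kcal/mol to a further step's electronic reaction energy to get the one with zero-point energy, with a margin of 0.4 kcal/mol, that range's farthest reach from its median; neither margin says how accurate a reaction energy is at this level: each measures the spread of the correction. This step by the coarser rule: -45.6 kcal/mol unchanged, against -43.0 kcal/mol from the calculation, a gap of 2.6 kcal/mol, outside that rule's margin of 1.8 kcal/mol. The class's rule yields -45.6 kcal/mol plus 2.1 kcal/mol, that is -43.5 kcal/mol, and leaves 0.5 kcal/mol to the computed -43.0 kcal/mol: outside the class's margin of 0.4 kcal/mol; on this step the class's rule is the closer of the two.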